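`COC(=O)[N-:9][N+:5](C)=[CH2:4].CO[CH:6]=[CH2:8]>>COC(=O)[N:9]1[N:5](C)[CH2:4][C@@H:6](OC)[CH2:8]1`

`COC(=O)[N-:9][N+:5](C)=[CH2:4].C[CH:6]=[CH2:8]>>COC(=O)[N:9]1[N:5](C)[CH2:4][C@@H:6](C)[CH2:8]1`

One class holds both reactions shown: taken from left to right as drawn, either one is a 1,3-dipolar cycloaddition of an azomethine imine to an alkene.

The methoxy member carries a methoxy group on C6 where the methyl member carries a methyl group, and that is the one change between the two drawings. On the left-hand side of each reaction stand two molecules. One is the same azomethine imine in both members: C4 is a methylene end doubly bonded to N5, which bears a methyl group and the positive charge, and N5 is joined to N9, which bears the negative charge and a methoxycarbonyl group. The other is the alkene, with a double bond between C6 and C8 and with C8 as its methylene end. On the right-hand side stands one molecule, a five-membered ring of N9, N5, C4, C6 and C8 with no formal charges. Two bonds form in both members: C4-C6 and N9-C8. C4-N5 drops to a single bond, and C6-C8 drops to a single bond. The changed group sits directly on C6 on each side, on an atom whose bonds change: an alkene carbon on the left, a ring carbon bonded to C4 and C8 on the right.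

The same structures, optimised at B3LYP-D3(BJ)/def2-SVP, are used for both kinds of energy, and the harmonic frequencies come from that level; for both members the reaction energy is taken between the separate, relaxed molecules of the two sides, right-hand side less left-hand side; a difference of 1.0 kcal/mol or less is too close to call; above that, the lower reaction energy is the more negative or less positive one; only the kind of energy changes; level and medium stay B3LYP-D3(BJ)/def2-SVP and the gas phase; in the free energies the temperature is 298.15 K and each molecule is an ideal gas at 1 atm; a product that is one molecule has less free motion than the two reactants had, and only the free energy counts that loss of entropy. Taken in electronic energy, the reaction energy is -46.3 kcal/mol in the methoxy member's case and -49.7 kcal/mol in the methyl member's; the difference comes to 3.4 kcal/mol, and the lower value belongs to the methyl member. In free energy the methoxy member shows a reaction energy of -28.9 kcal/mol, the methyl member one of -31.3 kcal/mol; the difference comes to 2.4 kcal/mol, and the lower value belongs to the methyl member. The difference, the methyl member's reaction energy less the methoxy member's, is what a formal exchange would cost or give: the methyl member's reaction forwards together with the methoxy member's backwards. The step from electronic energy to free energy changes the reaction energy of the methoxy member by +17.4 kcal/mol and that of the methyl member by +18.4 kcal/mol; the difference between the two changes by 1.0 kcal/mol, from -3.4 kcal/mol to -2.4 kcal/mol. For 113 pairs from 146 reactions of the class, by size, reaction energies shift by 18.5 kcal/mol in the median and differences change by 0.6 kcal/mol; eight in ten differences change by no more than 1.0 kcal/mol; for the 82 pairs that can be ranked in electronic energy, the ranking in free energy is the same in 72, reversed in none and too close to call in 10; this pair was itself counted. Given a further pair from this class, the difference in free energy can be put equal to the one in electronic energy, a rule that is off by 1.0 kcal/mol or less eight times out of ten; of the 82 ranked pairs the ranking survives in 72; for a single reaction energy the median shift is 18.5 kcal/mol, two times the difference's 0.6 kcal/mol or more; the 1.0 kcal/mol reflects how the differences scatter, not how accurate the harmonic treatment is. Held against that rule, this pair's difference changes by 1.0 kcal/mol, within the rule's 1.0 kcal/mol; the ranking is the same both times: the methyl member lies lower in electronic energy and in free energy.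

How often such an estimate holds was counted on some computed cases of the class; for further cases it may hold less often.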